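`CCC[C@:5]1(CC)[CH2:6][C:4](=O)[O:2]1`

The reacting carbon C5 carries a propyl chain and an ethyl group, and the step as drawn is `CCC[C@:5]1(CC)[CH2:6][C:4](=O)[O:2]1>>CCC[C:5](CC)=[O:2].O=[C:4]=[CH2:6]`. As drawn, from left to right, this step is a [2+2] cycloreversion of a beta-lactone to a ketene and a carbonyl compound.

The reactant `CCC[C@:5]1(CC)[CH2:6][C:4](=O)[O:2]1` is a single molecule built on a four-membered ring with one oxygen in it. C5 bears no hydrogen and is drawn as a stereocentre, with four different groups on it. C6 is a methylene carbon with two hydrogens and no other group. C4 is the carbonyl carbon of the ester group, and O2 is the ring oxygen of that ester group, bonded to C4 on one side and to C5 on the other.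

Two molecules stand on the product side. The first, `CCC[C:5](CC)=[O:2]`, is an open-chain ketone, with O2 as the carbonyl oxygen on C5. The second, `O=[C:4]=[CH2:6]`, is the parent ketene, with C6 as its methylene end, C4 as its central carbon, and the carbonyl oxygen of the reactant as its oxygen.

Two ring bonds break: C6-C5 and O2-C4. No pair of atoms that was apart in the reactant is joined in the products. C5-O2 rises to a double bond. C6-C4 rises to a double bond as well. In the ketone C5 holds three groups and is no stereocentre.

Everything here is at B3LYP-D3(BJ)/def2-SVP in the gas phase, the geometries and harmonic frequencies too; both reaction energies are taken between the separate, relaxed molecules of the two sides, the reactant side's energy being taken off the product side's; in this class one molecule becomes two. The correction of this step is -5.6 kcal/mol: its reaction energy is 27.5 kcal/mol in electronic energy and 21.9 kcal/mol with zero-point energy. Every vibration keeps some energy even at absolute zero, its zero-point energy; one molecule ends as two, so some vibrations have turned into free motion, and the product side holds less zero-point energy. Across all classes, over 8,144 computed steps in which one molecule becomes two (none larger than 24 non-hydrogen atoms), the corrections centre on a median of -3.8 kcal/mol, with four in five between -5.0 kcal/mol and -2.4 kcal/mol; for a step whose class is not counted, that gives: electronic reaction energy less 3.8 kcal/mol, margin 1.4 kcal/mol. -5.1 kcal/mol is the median correction of 167 counted steps of this one class; four in five of them lie from -5.8 kcal/mol to -4.6 kcal/mol; this step lies inside that range. Knowing the class sharpens the estimate: take 5.1 kcal/mol off the electronic reaction energy of a further step to reach the one with zero-point energy, margin 0.7 kcal/mol, that range's farthest reach from its median; the two margins come from how far the corrections scatter; the error of the level itself is in neither. On this step the coarser rule gives 23.7 kcal/mol against 21.9 kcal/mol computed: 1.8 kcal/mol apart, outside the coarser rule's margin of 1.4 kcal/mol. By the class's rule the estimate is 27.5 kcal/mol less 5.1 kcal/mol, or 22.4 kcal/mol: a gap of 0.5 kcal/mol to the computed 21.9 kcal/mol, inside that rule's margin of 0.7 kcal/mol; of the two the class's rule lands nearer.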